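`CC(C)/[CH:6]=[S+:5]/[O-:2].Fc1ccccc1[CH:3]=[CH2:9]>>CC(C)[C@@H:6]1[S:5][O:2][C@@H:3](c2ccccc2F)[CH2:9]1`

`CC(C)/[CH:6]=[S+:5]/[O-:2].CN(C)C(=O)[CH:3]=[CH2:9]>>CC(C)[C@H:6]1[S:5][O:2][C@H:3](C(=O)N(C)C)[CH2:9]1`

Taken from left to right as drawn, the one reaction is a 1,3-dipolar cycloaddition of a sulfine (a thiocarbonyl oxide) to an alkene and so is the other.

One group separates the two reactions: C3 bears a 2-fluorophenyl group in the 2-fluorophenyl member and a dimethylcarbamoyl group in the dimethylcarbamoyl member. The left-hand side of each holds two molecules. One is the same sulfine in both members, with an isopropyl group on C6, a double bond C6-S5, and O2 bonded to S5; S5 carries a positive formal charge and O2 a negative one. The other is an alkene with the double bond C9-C3, whose C9 end is a methylene group. The right-hand side of each holds one molecule, with a ring of five atoms running C6, S5, O2, C3, C9 and back to C6. Two bonds are new there in both members: C6-C9 forms, joining the two molecules at carbon, and O2-C3 forms, joining them at oxygen. C6-S5 drops to a single bond, C9-C3 drops to a single bond, and the formal charges on S5 and O2 are gone. The changed group stands directly on C3, an atom whose bonds change: on an alkene carbon on the left-hand side, on the ring carbon bonded to O2 and C9 on the right-hand side. In the 2-fluorophenyl group, one ring carbon is bonded to C3 and the fluorine stands on the ring carbon next to it. In the dimethylcarbamoyl group, the carbonyl carbon is bonded to C3 and also bears the dimethylamino nitrogen.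

A reaction energy is, for both members, the difference between the separate, relaxed molecules of the two sides, left-hand side subtracted from right-hand side; the same structures, those optimised at B3LYP-D3(BJ)/def2-SVP, are used at both levels; reaction energies are ranked with their signs, the more negative being the lower, and not ranked at 1.0 kcal/mol or less apart; the reaction energies compared are electronic ones, for the gas phase.

At B3LYP-D3(BJ)/def2-SVP the 2-fluorophenyl member shows a reaction energy of -44.6 kcal/mol, the dimethylcarbamoyl member one of -47.5 kcal/mol; the two differ by 2.9 kcal/mol, with the dimethylcarbamoyl member the lower.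

For the reaction energy at ωB97M-V/def2-TZVP the calculation returns -36.5 kcal/mol for the 2-fluorophenyl member and -38.2 kcal/mol for the dimethylcarbamoyl member; the dimethylcarbamoyl member's reaction energy is the lower of the two, by 1.7 kcal/mol.

On paper, the dimethylcarbamoyl member's reaction forwards and the 2-fluorophenyl member's backwards add up to an exchange, whose energy is the dimethylcarbamoyl member's reaction energy less the 2-fluorophenyl member's.

The shifts from B3LYP-D3(BJ)/def2-SVP to ωB97M-V/def2-TZVP are +8.1 kcal/mol (the 2-fluorophenyl member) and +9.3 kcal/mol (the dimethylcarbamoyl member); the difference reads -2.9 kcal/mol at B3LYP-D3(BJ)/def2-SVP and -1.7 kcal/mol at ωB97M-V/def2-TZVP and so changes by 1.2 kcal/mol.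

The count for this class covers 480 pairs built from 376 reactions: signs aside, the median is 8.2 kcal/mol for a reaction energy's shift and 0.8 kcal/mol for a difference's change, and 1.7 kcal/mol bounds the change in eight pairs out of ten; a lower member is named at B3LYP-D3(BJ)/def2-SVP in 374 pairs; at ωB97M-V/def2-TZVP that member stays lower in 318, gives way in 3, and the call is too close in 53; this pair is part of that count.

For a pair of the class that was not counted, the difference at ωB97M-V/def2-TZVP can be put equal to the one at B3LYP-D3(BJ)/def2-SVP, a rule that is off by 1.7 kcal/mol or less eight times out of ten; the lower member stays the lower in 318 of 374 pairs that can be ranked; for a single reaction energy the median shift is 8.2 kcal/mol, two times the difference's 0.8 kcal/mol or more; the accuracy of either level is not what these counts test.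

This pair: a change of 1.2 kcal/mol in the difference, within the 1.7 kcal/mol that covers eight pairs in ten; at B3LYP-D3(BJ)/def2-SVP as at ωB97M-V/def2-TZVP, the lower reaction energy belongs to the dimethylcarbamoyl member.

How often such an estimate holds was counted on some computed cases of the class; for further cases it may hold less often.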